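The step `C[CH:9]([C:2]#N)[CH:1](C)[NH2:3]>>C/[CH:9]=[CH:1]/C.N#[C:2][NH2:3]` has to make N3-C2 and break C9-C2 and C1-N3: what happens at these atoms, what barrier do two calculations on one set of geometries give for it, and what is to be allowed for on a next step of its class?

In this step, as in every member of its class, a carbon-nitrogen bond forms, a carbon-carbon bond breaks, a carbon-nitrogen bond breaks and a carbon-carbon single bond becomes a double bond; the members are steps that start from one molecule, all from two public data sets and recomputed here. The class takes in which changing bonds share an atom and leaves out all else in a structure; in size the members go up to 10 non-hydrogen atoms.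

The reactant `C[CH:9]([C:2]#N)[CH:1](C)[NH2:3]` is an open-chain amino nitrile of five carbons, and C1 and C9 are neighbouring carbons joined by a single bond. C1 bears a methyl group, a hydrogen and the amino group through N3. C9 bears a methyl group, a hydrogen and the cyano group through C2. Each of these two carbons carries four different groups, and the drawing gives no configuration at either. The amino nitrogen N3 leaves C1 and binds the cyano carbon C2, and C2 leaves C9. At the saddle point C1, C9, C2 and N3 form a ring of four atoms. One molecule gives two: `C/[CH:9]=[CH:1]/C`, an alkene with its methyl groups drawn trans across the new C1-C9 double bond, and `N#[C:2][NH2:3]`, cyanamide, in which C2 now bears the amino group through N3.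

Electronic energies in the gas phase, barriers from the minimum at the reactant end of the path; both levels on geometries from B3LYP-D3(BJ)/def2-SVP. This step's barrier is 81.3 kcal/mol at M06-2X/def2-TZVP and 80.1 kcal/mol at ωB97M-V/def2-TZVP: it moves by -1.2 kcal/mol. Its class, 419 steps computed alike, has a median of +0.1 kcal/mol for that change, with eight of ten from -1.2 kcal/mol to +1.2 kcal/mol: this step lies at the lower edge of that span. The class's median move is small, +0.1 kcal/mol, so it is the allowance that counts; the barrier at ωB97M-V/def2-TZVP of a next step computed alike is estimated by its barrier at M06-2X/def2-TZVP with the class's median added, give or take 1.3 kcal/mol: the sum lay that near in eight of ten or more of the steps counted. With nothing added this step's barriers at M06-2X/def2-TZVP and at ωB97M-V/def2-TZVP lie 1.2 kcal/mol apart; the class's median added gives a sum of 81.4 kcal/mol, 1.3 kcal/mol away: within the allowance; here the barrier at M06-2X/def2-TZVP taken as it is lies nearer than the sum. This step is itself among the 419 steps counted.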